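Here is the step you will follow. `[RhH2+:1]<-1<-2(<-[CH:5](=[CH2:4]1)Cn1ncc3cnc(C)n3c1=O)(<-[P:6](C(C)C)(CC[P:2]2(C(C)C)C(C)C)C(C)C)<-[OH]C>>[RhH+:1]<-1([C@H:5](Cn2ncc3n(c2=O)c(C)nc3)[CH3:4])(<-[OH]C)<-[P:6](C(C)C)(C(C)C)CC[P:2]1(C(C)C)C(C)C`

Walk along the starting form from its far end, the methyl group on a fused pair of rings that also hold a carbonyl. A ring nitrogen carries a methylene group, and that methylene leads to C5, which is joined to C4 in the alkene, and together those carbons hold on to Rh1 side-on. What else sits on the metal? At the start Rh1 carries bis(diisopropylphosphino)ethane and methanol. Beside them lie H1 and a second hydride. The complex is a cation with one charge, taken without a counterion. What kind of step is this? In kind, the step is an insertion of an alkene into one rhodium-hydrogen bond of a cationic dihydride. The alkene starts lined up with the bond from Rh1 to H1, so no turn is in the barrier. Behind both energies and geometries stands a neural network potential named OrbMol v2.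

A forecaster saw a note on the starting form, the drawing and the kind of step, with no number, and began from a metal that was cationic and electron-poor, its hydrides not strongly held. The forecaster reasoned that the strong, bulky diphosphine loosened the hydride opposite a phosphorus further, and that weakly held methanol hardly opposed the change. H1 needed only a short slide onto C4 while C5 tightened onto Rh1, and hydrogen, with its spherical orbital bonding in several directions at once, moved easily, which pointed to a low barrier. A weakly held alkene on a crowded cationic centre argued for an early, easy saddle point, though placing the metal on substituted C5 beside the heterocyclic arm and the isopropyl groups added a little strain. The step traded a metal-hydrogen bond and a side-on hold for a carbon-hydrogen bond and a metal-alkyl bond, so the forecaster called it downhill, with the release trimmed as the unsaturated secondary alkyl found only partial compensation from an agostic contact or a nearby heteroatom. At the transition state the forecaster pictured Rh1-H1 moderately stretched, in an early-to-middle transition state.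

Now turn to the calculation. OrbMol v2 imitates ωB97M-V/def2-TZVPD; a small network trained at this level on similar steps corrected its electronic energies. Read the energies first. Counting starts at the starting form, with gas-phase electronic energy. The step faces a 2.3 kcal/mol barrier. The barrier comes from a single initial conformer. How did the forecast fare? The guess for the barrier, 6.0 kcal/mol, ended up 3.7 kcal/mol too high. The second minimum sits 4.1 kcal/mol below the first, and the profile also holds a barrier of 6.4 kcal/mol for the way back. The guess of -9.0 kcal/mol for the end minus the start was 4.9 kcal/mol too low. How far can you trust these figures? In one direction, forward or back, the barrier is near the error of the method. Zero-point energy is left out of the electronic energies, and a hydrogen moves in this step.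

What happens to the atoms? C4-H1 forms while Rh1-H1 and Rh1-C4 turn into an agostic contact. Follow the hydrogen first. At the transition state Rh1-H1 is 1.61 Å; it is 1.57 Å in the first minimum and 1.83 Å in the second minimum. For Rh1-H1 in the transition state the forecast came to 1.70 Å, 0.09 Å too long. Rh1-C4 comes to 2.23 Å at the saddle, against 2.26 Å in the first minimum and 2.31 Å in the second minimum. At the saddle point C5-C4 is 1.42 Å; it is 1.38 Å in the first minimum and 1.50 Å in the second minimum. Where does the new bond end up? In the second minimum C4-H1 reads 1.19 Å. The saddle-point length of C4-H1 is left out, as the method fixes it less well. At the end H1 and C4 are held by Rh1 in an agostic contact, which the drawing does not show. And the alkyl carbon on the metal? Rh1-C5 goes from 2.16 Å in the transition state to 2.06 Å in the second minimum. How do the phosphorus atoms respond? Rh1-P6 moves from 2.41 Å through 2.36 Å at the saddle point to 2.26 Å. Rh1-P2 passes from 2.29 Å in the first minimum to 2.33 Å at the transition state and to 2.38 Å in the second minimum. One arrangement of the ligands was computed. What lies around this step? The other steps of the cycle were left out.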